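`[N-:9]=[N+:8]=[O:5].C[Si](C)(C)O[CH:3]=[CH2:7]`

What number should I keep for this step, and what margin goes with it on the next one of its kind?

Start with the groups at the reacting atoms: C3 of the alkene carries a trimethylsilyloxy group and one hydrogen, and its neighbour C7 is a methylene end with two hydrogens, as the drawn reaction shows: `[N-:9]=[N+:8]=[O:5].C[Si](C)(C)O[CH:3]=[CH2:7]>>C[Si](C)(C)O[C@@H:3]1[N:9]=[N:8][O:5][CH2:7]1`. The step drawn here, read from left to right, is a 1,3-dipolar cycloaddition of nitrous oxide to an alkene.

On the left stand two molecules. One is nitrous oxide, `[N-:9]=[N+:8]=[O:5]`, a chain of three atoms with N9 at one end under a formal negative charge, N8 in the middle under a formal positive charge, and O5 at the other end. The other is the alkene, `C[Si](C)(C)O[CH:3]=[CH2:7]`. On the right stands one molecule, `C[Si](C)(C)O[C@@H:3]1[N:9]=[N:8][O:5][CH2:7]1`, which carries no formal charges and holds a ring of five atoms: C3, N9, N8, O5 and C7. Two bonds are new. O5-C7 joins the oxygen end of the chain to the methylene carbon, and N9-C3 joins the nitrogen end to the carbon with the trimethylsilyloxy group. No drawn bond is lost outright. C7-C3 drops to a single bond, and O5-N8 drops to a single bond. C3 is a stereocentre in the product, drawn with one configuration.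

All energies are electronic energies in the gas phase; both levels are run on one set of geometries, from B3LYP-D3(BJ)/def2-SVP; each reaction energy is taken between the separate, relaxed molecules of the two sides. This step's reaction energy is -6.9 kcal/mol at B3LYP-D3(BJ)/def2-SVP and -3.4 kcal/mol at B3LYP-D3(BJ)/def2-TZVP, a shift of +3.5 kcal/mol. In this class, with 152 steps counted, the median shift is +4.0 kcal/mol and eight of ten fall between +3.4 kcal/mol and +4.7 kcal/mol; among those counted, this step lies inside that span. For a further step in this class, add 4.0 kcal/mol to its reaction energy at B3LYP-D3(BJ)/def2-SVP to estimate the one at B3LYP-D3(BJ)/def2-TZVP, allowing 0.7 kcal/mol, as far as that span reaches from the median; the margin is on the shift between the two levels alone, not on how accurate either level is. This step by the rule: -6.9 kcal/mol plus 4.0 kcal/mol comes to -2.9 kcal/mol; the value computed at B3LYP-D3(BJ)/def2-TZVP is -3.4 kcal/mol; the difference, 0.5 kcal/mol, is inside the margin.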